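The bonds to make and to break in this step stand in the drawing `N#C[C:4]1=[CH:7][CH:3]=[CH:2]CC1.O=[N+]([O-])[C:9]#[C:8]C(F)(F)F>>N#C[C@:4]12CC[C@H:2]([CH:3]=[CH:7]1)[C:8](C(F)(F)F)=[C:9]2[N+](=O)[O-]`. As drawn, from left to right, this step is a Diels-Alder reaction with an alkyne as the dienophile. On the left are two molecules. The diene `N#C[C:4]1=[CH:7][CH:3]=[CH:2]CC1` is a six-membered carbon ring with the double bonds C4-C7 and C3-C2 and a cyano group on C4. The single bond C7-C3 lies between those two double bonds. C2 carries one hydrogen. The alkyne `O=[N+]([O-])[C:9]#[C:8]C(F)(F)F` has the triple bond C9-C8, with a nitro group on C9 and a trifluoromethyl group on C8. On the right is one molecule, `N#C[C@@:4]12[CH:7]=[CH:3][C@@H:2](CC1)[C:8](C(F)(F)F)=[C:9]2[N+](=O)[O-]`. Two bonds form: C4-C9 and C2-C8. C4-C9 joins the ring carbon with the cyano group to the alkyne carbon with the nitro group, and C2-C8 joins the ring carbon with its hydrogen to the alkyne carbon with the trifluoromethyl group. No atom leaves either molecule, and no two atoms joined on the left end up unjoined on the right. C4-C7 drops to a single bond, and C3-C2 drops to a single bond. C7-C3 rises to a double bond. C9-C8 is triple on the left and double on the right. In the product C4 and C2 are bridgeheads, linked by three bridges of two carbons each: C7 and C3, the two methylene carbons of the diene ring, and C9 and C8. Both bridgeheads are drawn as stereocentres. Energies, geometries and harmonic frequencies alike come from B3LYP-D3(BJ)/def2-SVP, gas phase; throughout this class two molecules become one; a reaction energy here is the product side's energy less the reactant side's, taken between the separate, relaxed molecules of the two sides. This step's reaction energy: -63.6 kcal/mol in electronic energy, -59.6 kcal/mol with zero-point energy; the correction is +4.0 kcal/mol. Zero-point energy is what vibrations hold even at absolute zero; two molecules end as one, so free motion has turned into further vibrations, and the product side holds more zero-point energy. Leaving the class aside and counting all 22,029 computed steps in which two molecules become one, none larger than 28 non-hydrogen atoms, around a median of +4.5 kcal/mol, four in five of the corrections lie from +3.4 kcal/mol to +5.6 kcal/mol; a step of an unknown class can go by this: add 4.5 kcal/mol to its electronic reaction energy, give or take 1.1 kcal/mol. That margin comes from the classes counted, most of them cycloadditions, and holds less often outside them. Among 121 counted steps of this class the median correction is +4.5 kcal/mol; +3.7 kcal/mol to +5.2 kcal/mol holds four in five; this step's own correction lies inside that range. With the class known, add 4.5 kcal/mol to a further step's electronic reaction energy to get the one with zero-point energy, with a margin of 0.8 kcal/mol, as far as that range reaches from the median; such a margin covers the correction alone and says nothing of how accurate either reaction energy is. On this step the coarser rule gives -59.1 kcal/mol against -59.6 kcal/mol computed: 0.5 kcal/mol apart, inside the coarser rule's margin of 1.1 kcal/mol. By the class's rule the estimate is -63.6 kcal/mol plus 4.5 kcal/mol, or -59.1 kcal/mol: a gap of 0.5 kcal/mol to the computed -59.6 kcal/mol, inside that rule's margin of 0.8 kcal/mol; here the two rules come equally near.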